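`N[C@@H:9]([CH2:6]O)[CH:8]1O[O:3]1`

Next to the ring carbon C8 in the reaction `N[C@@H:9]([CH2:6]O)[CH:8]1O[O:3]1>>N[C@@H:9]1[O:3]O[C@H:8]1[CH2:6]O` stands C9, which bears an amino group, one hydrogen and the methylene carbon C6 with its hydroxyl group. What changes in this step is this: a carbon-carbon bond forms, a carbon-oxygen bond forms, a carbon-carbon bond breaks and a carbon-oxygen bond breaks; the class of this step holds steps that start from one molecule, taken from two public data sets and computed anew, that share one pattern of such changes with it. For the class it counts which bonds change and which of them share an atom, nothing else in the molecule; no member has more than 10 non-hydrogen atoms. The reactant is a dioxirane: C8, O3 and a further oxygen atom make up a three-membered ring with an oxygen-oxygen bond, and C8 carries one hydrogen beyond its ring bonds and its bond to C9. O3 bears nothing outside the ring. C9 is a stereocentre as drawn. Four bonds change, and all of them run between C6, C8, C9 and O3. On the carbon side, C9-C6 breaks and C8-C6 forms. On the oxygen side, C8-O3 breaks and C9-O3 forms. The product is a dioxetane, with a new ring of four atoms that holds C9, O3, the further oxygen and C8. C9 now bears the amino group, one hydrogen and O3, while C8 bears the hydroxymethyl group, one hydrogen and the further oxygen, and is a stereocentre as drawn. Electronic energies in the gas phase, barriers from the minimum at the reactant end of the path; both levels on geometries from B3LYP-D3(BJ)/def2-SVP. Between B3LYP/def2-SVP and B3LYP-D3(BJ)/def2-SVP this step's barrier moves by -0.2 kcal/mol: from 65.2 kcal/mol to 65.0 kcal/mol. Over 95 steps of the class, computed alike, that change has a median of -0.6 kcal/mol; its middle eight tenths run from -1.2 kcal/mol to 0.0 kcal/mol: this step lies inside that span. A next step of this class computed alike: its barrier at B3LYP/def2-SVP plus the class's median, give or take 0.6 kcal/mol, is what to expect at B3LYP-D3(BJ)/def2-SVP: it held in eight of ten or more of these steps. If nothing is added, this step's barrier at B3LYP/def2-SVP is 0.2 kcal/mol off the one at B3LYP-D3(BJ)/def2-SVP; once the median is added the distance is 0.4 kcal/mol (the sum: 64.6 kcal/mol): within the allowance; for this one step adding the median widens the miss. The 95 steps counted include this step.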